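The bonds to be made and broken can be read by atom label from the drawn reaction: `N(c1nc(=O)n(c[c:2]1[CH:4]=[CH2:7])[C@H]1[C@@H]([C@H](O)[C@@H](C)O1)O)C(=O)OCCCCC.C[CH:9]C>>[C@@H]1([C@@H]([C@@H]([C@H](O1)C)O)O)n1c(=O)nc(NC(OCCCCC)=O)[c:2]([CH:4][CH2:7][CH:9](C)C)c1`. One bond forms, C7-C9, and none breaks. The isopropyl radical bears its unpaired electron on C9, and the substrate bears its vinyl group, C4 and C7, on the ring carbon C2. In the product C7-C4 has dropped to a single bond, C7 is bonded to C9, and C4 carries the unpaired electron beside C2. The change drawn is an addition of a carbon radical to the methylene end of a vinyl arene. How high is the barrier of this step? Which kind of energy is meant by that number, and from which zero is it counted?

For the convention used here, the scale is gas-phase electronic energy, from the separate molecules, save where noted. Behind both geometries and energies stands OrbMol v2, a neural network potential. On that convention the step has a barrier that comes to 2.4 kcal/mol in electronic energy above the isolated molecules. One initial conformer lies behind the barrier.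

What happens to this number when the kind of energy changes? The treatment of low modes after Grimme gives each vibration an entropy between that of a harmonic oscillator and that of a free rotor, closer to the rotor the softer the vibration, while zero-point energy and enthalpy stay harmonic. With this treatment in the calculation, on the scale of free energy (298 K, 1 atm, Grimme's treatment of low modes), the barrier from the separated molecules stands 14.7 kcal/mol higher than in electronic energy. The step then shows a barrier that comes to 17.1 kcal/mol in free energy above the isolated molecules.

What becomes of the count when its zero is the minimum that the two partners form on the reactant side? From the complex of the two partners the electronic barrier is 5.5 kcal/mol higher than from the isolated molecules. The saddle point stands at a barrier that comes to 7.9 kcal/mol in electronic energy above the two partners' complex. Beside it the calculation places a barrier that comes to 9.7 kcal/mol in free energy above the complex of the two partners.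

The addition has a reaction energy of -29.3 kcal/mol in electronic energy between the two end minima (from the complex, not from the separated molecules). The potential approximates ωB97M-V with def2-TZVPD. To match DFT on similar steps, the energy of the separated reactants was raised by four tenths of a kcal/mol.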